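Notes to self on the four-membered ring closure of `N[C:1](/[N:4]=[CH:2]/O)=[C:8](N)N` to `N[C:1]1=[N:4][CH:2](O)[C:8]1(N)N`.

Start with what sits where. C1 carries an amino group and is doubly bonded to C8. C8 carries two amino groups. C1 is also singly bonded to N4, and N4 is doubly bonded to C2. C2 is a carbon with one hydrogen and a hydroxyl group. The chain of reacting atoms therefore reads C8, C1, N4, C2, with a double bond at each end and a single bond in the middle.

In the product the two chain ends are joined, so a ring of four atoms closes: C8, C1, N4, C2. C8-C2 forms. C1-C8 drops to a single bond. C1-N4 rises to a double bond. C2-N4 drops to a single bond. All the substituents stay where they were: C8 keeps both amino groups and becomes a carbon with four single bonds, C2 keeps its hydrogen and its hydroxyl group, C1 keeps its amino group. The reacting atoms at the transition state are the same four that make up the ring.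

Questions to carry along the path. How long is C8-C2 at points on the way up and at the product end of the stretch, and what bond order does it have there? Where on the path does the transition state lie? How high is the barrier? Does the path run through in one go or in parts?

Conventions, so I do not mix things up later: unless something else is named, an energy here is an electronic energy at B3LYP-D3(BJ)/def2-SVP in the gas phase, and a barrier is counted from the minimum at the reactant end of the path. Also, charges are IAO charges and bond orders are Wiberg bond orders in the IAO basis.

On the question of parts, the calculation gives that the path runs in one stage.

Now walk the path, watching the gap between the two chain ends and the energy that goes with it. On the reactant side of the summit, 24% into the stretch of the path in which the bonds change, the electronic energy at B3LYP-D3(BJ)/def2-SVP in the gas phase stands at 24.0 kcal/mol above the minimum at the reactant end of the path; C8-C2 is 2.45 Å long (bond order 0.17).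

Next thing to look for is the summit itself. The calculation gives that the transition state lies at 47% of the stretch of the path in which the bonds change. As for its character, judged by how far the bond changes have come, the transition state is central. For the new bond on its own, C8-C2 is half changed at 51% of the stretch of the path in which the bonds change.

How high is the summit? The calculation gives a barrier of 30.1 kcal/mol in electronic energy above the minimum at the reactant end of the path at B3LYP-D3(BJ)/def2-SVP in the gas phase. With single-point energies on the same geometries it gives a barrier of 28.9 kcal/mol in electronic energy above the minimum at the reactant end of the path at ωB97M-V/def2-TZVP//B3LYP-D3(BJ)/def2-SVP in the gas phase.

What remains is the product end of the stretch, where the thing to check is the length and bond order of the ring bond between C8 and C2, plus the energy that remains. There, 99% into the stretch of the path in which the bonds change, the electronic energy at B3LYP-D3(BJ)/def2-SVP in the gas phase stands at 11.8 kcal/mol above the minimum at the reactant end of the path; C8-C2 is 1.65 Å long (bond order 0.84).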